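Which bonds have to be made and broken in `COC[NH2+:9][BH3-:5].C[C:4](c1ccoc1)=[O:6]>>COC[NH:9][BH2:5].C[C@H:4](c1ccoc1)[OH:6]`, and what sits at the reacting atoms? As drawn, from left to right, this step is a transfer of two hydrogens from an amine borane to a carbonyl group. H9-O6 and H5-C4 have to be made, and H9-N9 and B5-H5 have to be broken. The amine borane `[BH3-:5][NH2+:9]COC` has N9 and B5 joined by a single bond, with a positive formal charge on N9 and a negative one on B5. N9 carries two hydrogens, H9 among them, and a methoxymethyl group; B5 carries three hydrogens, H5 among them. The carbonyl partner `C[C:4](=[O:6])c1ccoc1` is a ketone: C4 is double-bonded to O6 and bears a methyl group and a furan ring, attached through a ring carbon that has no bond to the ring oxygen. H5 passes from B5 to C4, and H9 passes from N9 to O6. C4-O6 drops to a single bond. C4 ends with four different groups, and the product `C[C@@H](O)c1ccoc1` is drawn as one configuration at that centre. The other product, `[BH2:5][NH:9]COC`, has one hydrogen on N9, two on B5, and no formal charge on either atom. Nothing was optimised in a solvent model: the gas-phase geometries are kept, and the energy in such a model is computed on them as they are; a barrier is counted from the separated molecules; the level is B3LYP-D3(BJ)/def2-SVP throughout, and the kind of energy is electronic. This step has a barrier of 3.2 kcal/mol in the gas phase and one of 12.1 kcal/mol in a conductor-like polarizable continuum model of acetonitrile; that makes a shift of +8.9 kcal/mol. With 63 steps of this class counted, the shift of the barrier has +9.6 kcal/mol as its median and +8.3 kcal/mol to +10.7 kcal/mol as the span of eight in ten; this step is not one of the counted; it lies within that span. For a further step that belongs to this class, the class's rule gives that step's barrier in the conductor-like model of acetonitrile as the one in the gas phase plus 9.6 kcal/mol; the margin on that is 1.3 kcal/mol, the farthest that the span runs from its median; the margin is as wide as the shift scatters in the class and says nothing of a model's accuracy. Worked through for this step, 3.2 kcal/mol plus 9.6 kcal/mol equals 12.8 kcal/mol; computed in the conductor-like model of acetonitrile, the barrier is 12.1 kcal/mol, and that leaves 0.7 kcal/mol, inside the margin; without the 9.6 kcal/mol of the rule the gap is 8.9 kcal/mol.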